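Which bonds between the labelled atoms have to be made and broken in `COC(=O)c1ccc([C:4]([C:1](C)=[CH2:8])=[N+:7]=[N-:3])cc1>>COC(=O)c1ccc([C:4]2=[C:1](C)[CH2:8][N:3]=[N:7]2)cc1`? The step drawn here, read from left to right, is a 1,5-electrocyclisation of a vinyldiazo compound to a 3H-pyrazole. The one bond to make is C8-N3, and the drawing has no bond to break. It joins the two ends of the chain in the reactant, `[CH2:8]=[C:1](C)[C:4](=[N+:7]=[N-:3])c1ccc(C(=O)OC)cc1`: N3 is the terminal nitrogen of the diazo group, with the formal negative charge, and C8 is the methylene end of the carbon-carbon double bond, with two hydrogens. Between those ends stand three atoms. N7 is the central nitrogen of the diazo group, with the formal positive charge, and it is bonded to N3 and C4. C4 is the diazo carbon; besides N7 it bears C1 and a benzene ring, and that ring carries a methyl ester group para to C4. C1 bears a methyl group and is doubly bonded to C8. In the product, `COC(=O)c1ccc([C:4]2=[C:1](C)[CH2:8][N:3]=[N:7]2)cc1`, the new bond C8-N3 closes a ring of five atoms: C4, C1, C8, N3 and N7. C8-C1 and C4-N7 drop to single bonds, and C1-C4 rises to a double bond. The formal charges on N7 and N3 are absent from the product, and C8 is the one ring atom with hydrogens on it. The level is B3LYP-D3(BJ)/def2-SVP throughout, and the kind of energy is electronic; barriers are heights above the reactant at its lowest located minimum; a solvent model enters by single points alone, on the geometries optimised in the gas phase. This step has a barrier of 23.2 kcal/mol in a conductor-like polarizable continuum model of acetonitrile and one of 22.6 kcal/mol in the SMD (solvation model based on density) continuum model of acetonitrile; the shift with the change of model is -0.6 kcal/mol. Taking the 99 counted steps of the class together, the median shift of the barrier is -0.6 kcal/mol; eight of ten lie between -0.7 kcal/mol and -0.3 kcal/mol; this step, itself counted, lies within that span. Should a further step of the class come up, the barrier in the conductor-like model of acetonitrile less 0.6 kcal/mol serves as the estimate of the one in the SMD model of acetonitrile; that estimate has a margin of 0.3 kcal/mol, the farthest that the span runs from its median; the margin tells how well the one model's barrier can stand in for the other's, nothing on either model's accuracy. For the step at hand, 23.2 kcal/mol less 0.6 kcal/mol gives 22.6 kcal/mol, the very value computed in the SMD model of acetonitrile, to the tenth; with nothing taken off the gap would be 0.6 kcal/mol.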